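The case begins with two drawn structures, an alkene and a five-membered ring, and with the product they give: `CCOC(=O)/[CH:1]=[CH:3]/c1cc(Cl)ccc1OC(=O)c1nc(C)c(C)nc1C.C1[CH:6]=[CH:2][CH:8]=[CH:4]1>>CCOC(=O)[C@H:1]1[C@H:3](c2cc(Cl)ccc2OC(=O)c2nc(C)c(C)nc2C)[C@H:6]2C[C@@H:4]1[CH:8]=[CH:2]2`. In the substrate, C1 and C3 are joined by a double bond. C1 carries the ethyl ester group and C3 carries an aryl ring. That ring bears a chlorine and an acyloxy group, and the acyloxy group stands ortho to the alkene and links to a second ring with two nitrogens and three methyl groups. In the cyclopentadiene, double bonds join C6 to C2 and C8 to C4, and a methylene group links C6 and C4 to close the ring. Between the two sides, C3-C6 forms and C1-C4 forms, C1-C3 drops to a single bond, as do C6-C2 and C8-C4, and C2-C8 rises to a double bond.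

This is a Diels-Alder reaction.

The forecaster was shown the structures, the bonds that change, the method and what was asked, but no number. It reasoned that the ester group on C1 should activate the alkene and place the largest acceptor coefficient on C3. That effect alone would make C3-C6 clearly the more advanced bond. The forecaster thought the aryl ring on C3 would work partly against this. The ring was thought to encumber C3 with its ortho acyloxy substituent and to stabilise developing electron density or radical character there; that should favour bond formation at C1. The forecaster expected C3-C6 to be the shorter forming bond at the transition state and C1-C4 the longer one.

For the barrier, the forecaster reasoned that a simple acrylate with the same diene would have a low one. The forecaster thought the diene's locked shape would help keep it low. The extra aryl substituent was expected to raise that barrier through lost conjugation and added hindrance. Contact between the diene and the large aryl and ester groups should give some of that back.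

Energies and geometries come from the neural network potential OrbMol v2. The potential was trained to match ωB97M-V/def2-TZVPD. A small network taught on similar steps at the potential's target DFT level corrected geometries and energies alike. The scale is gas-phase electronic energy, from the separate molecules. This step carries a -28.9 kcal/mol reaction energy, between the separated, relaxed molecules of the two sides. The reactants face an 11.9 kcal/mol barrier. The blind forecast of 14.0 kcal/mol for the barrier ended up 2.1 kcal/mol too high. One initial conformer stands behind the barrier.

The geometry comes next. GFN2-xTB provided both the charges and the Wiberg bond orders. The forming bonds show a C3-C6 bond order of 0.33 at the saddle and a C1-C4 bond order of 0.32. Within the alkene, the same structure has a C1-C3 bond order of 1.42. Within the diene, it has a C6-C2 bond order of 1.45, a C2-C8 bond order of 1.41 and a C8-C4 bond order of 1.46. The substrate has taken up electron density at the transition state, and the cyclopentadiene has given up electron density at the saddle point.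

The product carries C3-C6 measuring 1.57 Å at the product end and C1-C4 measuring 1.57 Å at the path's end. The saddle point itself has C3-C6 of length 2.18 Å at the saddle. The guess of 2.18 Å for C3-C6 was right to the printed digit. The other forming bond appears there with C1-C4 at 2.21 Å at the transition state. The guess of 2.30 Å for C1-C4 proved 0.09 Å too long. The carbonyl group on the alkene lies away from the diene (exo), and the other approach is not told here.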